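`Cl[C:9]#[N+:7][O-:4].C[C:6](C)=[CH:5]C=O`

The ring of atoms in which the bonds change holds five atoms at the saddle point, C9, N7, O4, C5 and C6, and in the transition state the carbonyl group of the aldehyde lies s-cis to the reacting C6-C5 double bond. The reaction as drawn is `Cl[C:9]#[N+:7][O-:4].C[C:6](C)=[CH:5]C=O>>C[C:6]1(C)[C:9](Cl)=[N:7][O:4][C@H:5]1C=O`. As drawn, from left to right, this step is a 1,3-dipolar cycloaddition of a nitrile oxide to an alkene.

The nitrile oxide is a chain of four atoms: chlorine, C9, N7 and O4. C9 carries the chlorine and is triple-bonded to N7, and N7 is singly bonded to O4. As drawn, N7 bears a positive formal charge and O4 a negative one. The atoms of this partner that take up new bonds are C9 and O4, with N7 between them. The alkene partner is an aldehyde of five carbons, in which C6 and C5 are joined by a double bond. C6 bears two methyl groups and carries no hydrogen. C5 bears one hydrogen and the formyl group, so the carbon-carbon double bond stands directly next to the carbonyl group of the aldehyde.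

Two bonds form. C9-C6 joins the chlorine-bearing carbon to the alkene carbon with the two methyl groups, and O4-C5 joins the oxygen to the alkene carbon with the formyl group. C9-N7 drops to a double bond, and C6-C5 drops to a single bond. Both partners stay whole, and the product is one molecule in which O4, N7, C9, C6 and C5 are closed into a ring: O4 is bonded to N7 and C5, N7 to C9, C9 to C6, and C6 to C5. In the product, C9 still bears the chlorine and is double-bonded to N7. C6 holds both methyl groups and is bonded to four carbons. C5 holds the hydrogen, the formyl group and O4, and it is drawn as a stereocentre. The formal charges of the nitrile oxide are gone from the product. The chlorine, the two methyl groups and the formyl group pass through the step intact and stand on the ring as substituents.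

A bond's progress is the share made of its change in Wiberg bond order from end to end of the path; the energies, electronic, in the gas phase, at B3LYP-D3(BJ)/def2-SVP, count from the complex of the two partners. The step has a barrier of 10.4 kcal/mol and a reaction energy of -40.3 kcal/mol. The saddle point has C9-C6 at 2.22 Å (bond order 0.28) and O4-C5 at 2.43 Å (bond order 0.17). At the saddle point the two forming bonds have come 23% of their way on the mean; its class, 1,461 steps computed alike, has a median of 26%, with eight of ten from 21% to 31%: this step lies inside that span. Cut in two at their median reaction energy, -34.6 kcal/mol, these steps part so: the more downhill half has its saddle points at a median of 24%, the other half at 29%: in this class the bonds have come less far at the saddle points of the more downhill steps; this step is of the more downhill half. Three classes, computed alike and ordered by their median reaction energies, each with that median and, behind it, the median of how far the bonds have come at its saddle points: this step's class, 1,461 steps: -34.6 kcal/mol, 26%; a 1,3-dipolar cycloaddition of a nitrone to an alkene, 415 steps: -20.9 kcal/mol, 39%; a 1,3-dipolar cycloaddition of nitrous oxide to an alkene, 71 steps: +0.9 kcal/mol, 42%. On a next step of this step's class allow for 5 points to either side of the class's median: eight of ten or more of its steps lie within that; less far the more downhill that next step is. This step's reaction energy is better taken from ωB97M-V/def2-TZVP, which on the same geometries gives -52.3 kcal/mol. At ωB97M-V/def2-TZVP the median reaction energy for this step's class would be about -45 kcal/mol in place of -34.6 kcal/mol. At ωB97M-V/def2-TZVP the median reaction energy for the 1,3-dipolar cycloaddition of nitrous oxide to an alkene would be about -5 kcal/mol in place of +0.9 kcal/mol, so over half of the steps counted for it are downhill, not uphill.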